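Bonds to make and break, straight off the drawing: `[CH:6]#[N+:2][NH-:8].COc1ccccc1C[C:3]#[CH:9]>>COc1ccccc1C[c:3]1[nH:8][n:2][cH:6][cH:9]1`. The step drawn here, read from left to right, is a 1,3-dipolar cycloaddition of a nitrile imine to an alkyne.

Two bonds form: C6-C9 and N8-C3. No bond between labelled atoms is gone on the product side. The nitrile imine is a bare three-atom chain: C6 carries one hydrogen and a triple bond to N2, and N2 has a single bond to N8, which also carries one hydrogen. The formal charges are plus on N2 and minus on N8. The alkyne has its triple bond between C3 and C9. C9 is the end carbon, with one hydrogen, and C3 carries a methylene group. That methylene links to a benzene ring, and the ring carbon next to the point of attachment holds a methoxy group. The product is one neutral molecule, a pyrazole, with a five-membered ring of C3, N8, N2, C6 and C9. N8 is the ring nitrogen with a hydrogen, and N2 is the one without. C3 holds the methylene arm, and C6 and C9 have one hydrogen each. C6-N2 and C9-C3, triple bonds on the left, are ring bonds on the right.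

Each reaction energy is taken between the separate, relaxed molecules of the two sides; one set of geometries, optimised at B3LYP-D3(BJ)/def2-SVP, serves both levels; electronic energies in the gas phase are used throughout. This step's reaction energy is -109.4 kcal/mol at M06-2X/def2-TZVP and -113.1 kcal/mol at ωB97M-V/def2-TZVP: a shift of -3.7 kcal/mol. Among the 384 steps counted for this class, shifts run from -5.1 kcal/mol to -3.1 kcal/mol in eight cases of ten, with a median of -4.0 kcal/mol; this step, one of those counted, lies inside that span. As to a further step of the class, take 4.0 kcal/mol off the value at M06-2X/def2-TZVP, and the result estimates its reaction energy at ωB97M-V/def2-TZVP, give or take 1.1 kcal/mol, as far as that span reaches from the median; the margin tells how well the one level can stand in for the other in this class, not how accurate either is. Applied to this step, the rule turns -109.4 kcal/mol into -113.4 kcal/mol (less 4.0 kcal/mol), where ωB97M-V/def2-TZVP gives -113.1 kcal/mol, a gap of 0.3 kcal/mol, inside the margin.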